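You are looking at `C[Se@:2](=[O:6])[CH2:9][CH2:8]c1ccccc1F>>C[Se:2][OH:6].Fc1ccccc1[CH:8]=[CH2:9]`, and the bonds to name are one to make, H8-O6, and two to break, H8-C8 and C9-Se2. As drawn, from left to right, this step is a selenoxide syn elimination. What goes in? One neutral molecule, with no formal charge drawn on any atom. Start at the selenium. Se2 carries three groups as drawn: a methyl group, O6 through a double bond, and the methylene carbon C9, and the drawing fixes a configuration at Se2. Now walk along the chain. C9 is joined to C8, another methylene carbon, and C8 bears two hydrogens, of which H8 is the one that moves. C8 also bears a benzene ring of six carbons, and that ring has a fluorine on the carbon next to the one attached to C8. Which atoms take part? Five of them: Se2, O6, H8, C8 and C9. The methyl group and the fluorinated ring stay outside the bonds that change. Where does H8 go? It passes from C8 to O6 within the one molecule, and at the saddle point the reacting atoms form a ring of five atoms. And what comes out? Two molecules. Se2-O6 drops to a single bond, and O6 now bears the former H8, while Se2 holds the methyl group and O6. C8-C9 rises to a double bond, so C9 is now a terminal methylene carbon and C8 bears one hydrogen and the ring. Geometries from B3LYP-D3(BJ)/def2-SVP; on them electronic energies in the gas phase, barriers from the reactant at its lowest located minimum. From B3LYP-D3(BJ)/def2-SVP to ωB97M-V/def2-TZVP this step's barrier goes from 18.1 kcal/mol to 25.0 kcal/mol: by +6.9 kcal/mol. Over 35 steps of the class, computed alike, that change has a median of +7.7 kcal/mol; its middle eight tenths run from +6.2 kcal/mol to +8.5 kcal/mol: this step lies inside that span. In eight of ten or more of these steps the class's median, added to the barrier at B3LYP-D3(BJ)/def2-SVP, gave the barrier at ωB97M-V/def2-TZVP to within 1.5 kcal/mol: on a next step of the class computed alike allow for that much. For this step too the sum came within the allowance: 25.8 kcal/mol, 0.8 kcal/mol from its barrier at ωB97M-V/def2-TZVP; with nothing added the two barriers lie 6.9 kcal/mol apart; this step is itself among the 35 steps counted.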